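`CC[N:3]=[N+:2]=[N-:8].FC(F)(F)C[C:7]#[CH:9]>>CC[n:3]1[n:2][n:8][cH:9][c:7]1CC(F)(F)F`

`CC[N:3]=[N+:2]=[N-:8].c1coc(C[C:7]#[CH:9])n1>>CC[n:3]1[n:2][n:8][cH:9][c:7]1Cc1ncco1`

The pair shown is made of two reactions of a single class: each time, from left to right as drawn, a 1,3-dipolar cycloaddition of an azide to an alkyne.

Same in both: the azide is ethyl azide, with the ethyl group on N3 and the chain running N3, N2, N8, and the alkyne is terminal, with C9 carrying its hydrogen and C7 carrying a methylene carbon. The right-hand side of each reaction is one molecule, a triazole whose five ring atoms are N3, N2, N8, C9 and C7. Two bonds are new there: N3-C7 and N8-C9. As drawn, nothing is gone outright in either reaction: C7-C9 is a triple bond on the left and a ring bond on the right, and N2-N8 belongs to the open azide chain on the left and to the ring on the right.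

The changed group hangs on the methylene carbon. In the trifluoromethyl member it is a trifluoromethyl group, a carbon with three fluorines; in the oxazol-2-yl member it is an oxazole ring, joined through its carbon between oxygen and nitrogen. On both sides of both reactions, that group stands one methylene carbon away from C7, on no atom whose bonds change. On the right, C7 is the ring carbon bonded to N3, which carries the ethyl group.

A reaction energy is, for both members, the difference between the separate, relaxed molecules of the two sides, left-hand side subtracted from right-hand side; gas phase and electronic energy are common to the four reaction energies; structures are not part of the comparison: reactants and products are those optimised at B3LYP-D3(BJ)/def2-SVP for both levels; lower means further towards the negative; at 1.0 kcal/mol or less apart, two reaction energies are too close to call.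

Taken at M06-2X/def2-TZVP, the reaction energy is -72.6 kcal/mol in the trifluoromethyl member's case and -74.8 kcal/mol in the oxazol-2-yl member's, so that the oxazol-2-yl member lies 2.2 kcal/mol lower.

The trifluoromethyl member's reaction energy at ωB97M-V/def2-TZVP amounts to -76.1 kcal/mol, the oxazol-2-yl member's to -78.1 kcal/mol, so that the oxazol-2-yl member lies 2.0 kcal/mol lower.

On paper, the oxazol-2-yl member's reaction forwards and the trifluoromethyl member's backwards add up to an exchange, whose energy is the oxazol-2-yl member's reaction energy less the trifluoromethyl member's.

Putting ωB97M-V/def2-TZVP in place of M06-2X/def2-TZVP shifts the trifluoromethyl member's reaction energy by -3.5 kcal/mol and the oxazol-2-yl member's by -3.3 kcal/mol; with its sign, the difference is -2.2 kcal/mol before and -2.0 kcal/mol after the change, 0.2 kcal/mol apart.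

In this class, where 697 pairs of 504 reactions are counted, the median shift of a reaction energy is 3.5 kcal/mol in size, the median change of a difference 0.2 kcal/mol; eight in ten differences change by 0.4 kcal/mol or less; ranking is possible at M06-2X/def2-TZVP for 469 pairs: at ωB97M-V/def2-TZVP the ranking comes out the same in 432, opposite in none, too close to call in 37; this pair was itself counted for the class.

For one more pair from the class, take the difference at ωB97M-V/def2-TZVP to be its value at M06-2X/def2-TZVP: within 0.4 kcal/mol of that value eight times out of ten; the ranking is kept in 432 of 469 ranked pairs; for a single reaction energy the median shift is 3.5 kcal/mol: at least twice a difference's 0.2 kcal/mol; the 0.4 kcal/mol reflects how the differences scatter, not how accurate either level is.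

The rule, applied to this pair, misses by 0.2 kcal/mol, within the 0.4 kcal/mol allowed; and the oxazol-2-yl member keeps the lower reaction energy from M06-2X/def2-TZVP to ωB97M-V/def2-TZVP.

How often such an estimate holds was counted on some computed cases of the class; for further cases it may hold less often.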